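Two benzene rings joined by a single bond, with a methyl ester on one and an isocyanide on the other, make up the starting material of this reaction: `COC(=O)c1ccc(-c2ccc[c:4]([N+:6]#[C-:2])c2)cc1>>COC(=O)c1ccc(-c2ccc[c:4]([C:2]#[N:6])c2)cc1`. C4 is the ring carbon that carries the isocyanide, and it stands meta to the bond between the rings. Both ring positions next to C4 carry hydrogen, so the reacting carbon has no substituent right beside it. The ring holding C4 has two substituents, the isocyanide and the other ring, plus four hydrogens. The ester stands on the other ring, para to the bond between the rings, and it has no direct bond to any of the three labelled atoms.

On the left, C4 is bonded to N6, and N6 is joined by a triple bond to the terminal carbon C2. As drawn, N6 bears a formal positive charge and C2 a formal negative charge. On the right the same three atoms are present in a new order: C4 is bonded to C2, and C2 is joined by a triple bond to N6. The product is a nitrile, an isomer of the starting material, and its cyano group carries no formal charges as drawn. Read outward from the ring, the atoms run C4, N6, C2 on the left and C4, C2, N6 on the right. The two atoms of the unit stay bonded to each other on both sides of the arrow, and the ring carbon swaps the atom it holds. How high is the barrier for this swap?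

No structure was relaxed in a solvent: each number there rests on single points at the gas-phase geometries and is set against the gas phase; energies are electronic, at B3LYP-D3(BJ)/def2-SVP, the barrier counted from the minimum at the reactant end of the path; 0.5 kcal/mol or less counts as about the same. For the step as drawn, the calculation arrives at a barrier of 42.2 kcal/mol in the gas phase. The conductor-like model raises the barrier by 0.2 kcal/mol in acetonitrile and raises it by 0.1 kcal/mol in toluene: both count as about the same as in the gas phase. SMD lowers the barrier by 0.5 kcal/mol in acetonitrile and lowers it by 0.3 kcal/mol in toluene: both count as about the same as in the gas phase. The two continuum models part most for acetonitrile: SMD gives a barrier 0.7 kcal/mol lower than the conductor-like model. The ester group and both rings appear unchanged on the two sides of the arrow. The charges are IAO charges. As drawn, C4 is the ring carbon, N6 the isocyanide nitrogen and C2 the terminal isocyanide carbon, and in this step the C4-C2 bond forms and the C4-N6 bond breaks. At the transition state the labelled atoms bear about as much charge, signs aside, as at the reactant end of the path. Of every 100 steps computed alike whose labelled atoms bear about as much charge, signs aside, at the transition state, acetonitrile in the conductor-like model lowers the barrier in 54, leaves it about the same in 33 and raises it in 13: this step is one of the 33 with about the same barrier; in SMD acetonitrile leaves this step's barrier about the same.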